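The question: what number is "the barrier" of this step, given that one saddle point can be quoted in several ways?

The answer starts from the drawn reaction, `COC(=O)[c:8]1o[cH:1][cH:2][cH:6]1.c1cc(C[CH:5]=[O:4])co1>>COC(=O)[C@:8]12O[C@H:1]([CH:2]=[CH:6]1)[O:4][C@H:5]2Cc1ccoc1`. C8 carries the ester group and sits beside the oxygen of a five-membered ring, while C1, on the other side of that oxygen, carries only hydrogen. C5 is the carbon of the aldehyde group, with O4 as its oxygen, and a methylene group links C5 to a second five-membered ring of the same kind. Two bonds form: C8-C5 and C1-O4. C5-O4 drops to a single bond, as do C8-C6 and C2-C1, and C6-C2 rises to a double bond. The transition state is exo, and its reacting atoms form a ring of six atoms.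

The step drawn here, read from left to right, is a hetero-Diels-Alder reaction of a diene with a heterodienophile.

How high is the saddle point, and what becomes of that height as the kind of energy and the zero are varied?

The setting, unless another is named: electronic energy, ωB97M-V/def2-TZVP//B3LYP-D3(BJ)/def2-SVP, the gas phase, with a barrier measured from the separated molecules. The calculation assigns the step a 23.1 kcal/mol barrier at ωB97M-V/def2-TZVP//B3LYP-D3(BJ)/def2-SVP in the gas phase, in electronic energy, above the separated molecules.

Now the kinds of energy, one at a time. The vibrational ground state enters with a 24.8 kcal/mol barrier at ωB97M-V/def2-TZVP//B3LYP-D3(BJ)/def2-SVP in the gas phase, in electronic energy with zero-point energy, above the separated molecules.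

The enthalpy of activation is the enthalpy difference between the transition state and the starting point, with zero-point and thermal energy included. For this saddle point the entry is a 23.9 kcal/mol barrier at ωB97M-V/def2-TZVP//B3LYP-D3(BJ)/def2-SVP in the gas phase, in enthalpy, above the separated molecules.

The next entry is a 39.8 kcal/mol barrier at ωB97M-V/def2-TZVP//B3LYP-D3(BJ)/def2-SVP in the gas phase, in free energy (harmonic, 1 atm), above the separated molecules. Another treatment of the low modes yields a 40.0 kcal/mol barrier at ωB97M-V/def2-TZVP//B3LYP-D3(BJ)/def2-SVP in the gas phase, in free energy (low modes after Grimme, 1 atm), above the separated molecules. The standard state remains as a choice, and with it the step carries a 37.9 kcal/mol barrier at ωB97M-V/def2-TZVP//B3LYP-D3(BJ)/def2-SVP in the gas phase, in free energy (harmonic, 1 M), above the separated molecules. Both choices made at once give a 38.1 kcal/mol barrier at ωB97M-V/def2-TZVP//B3LYP-D3(BJ)/def2-SVP in the gas phase, in free energy (low modes after Grimme, 1 M), above the separated molecules.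

From where is the barrier counted? Each value so far starts at the separated molecules. The other possible zero is the complex that the two molecules form. From there the calculation arrives at a 30.2 kcal/mol barrier at ωB97M-V/def2-TZVP//B3LYP-D3(BJ)/def2-SVP in the gas phase, in electronic energy, above the complex of the two partners. The corresponding free-energy entry is a 34.4 kcal/mol barrier at ωB97M-V/def2-TZVP//B3LYP-D3(BJ)/def2-SVP in the gas phase, in free energy (harmonic, 1 M), above the complex of the two partners.

How far apart do the two zeros lie? Counted from the complex of the two partners the barrier in electronic energy at B3LYP-D3(BJ)/def2-SVP in the gas phase is 10.3 kcal/mol higher than counted from the separated molecules. Keep basis-set superposition in mind: with a double-zeta basis, partners that sit close use each other's basis functions, so the complex and the saddle point both come out a few kcal/mol too low relative to the separated molecules.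

Where does the step lead?

The step has a 16.2 kcal/mol reaction energy at B3LYP-D3(BJ)/def2-SVP in the gas phase, in electronic energy, between the minima at the two ends of the path.

The step shows an 8.5 kcal/mol reaction energy at ωB97M-V/def2-TZVP//B3LYP-D3(BJ)/def2-SVP in the gas phase, in electronic energy, between the minima at the two ends of the path.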